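Which bonds have to be made and broken in `O=[c:8]1[o:5][n:6][c:3](-[c:1]2ccc(C3CCC3)nc2)[o:2]1>>O=[C:8]=[O:5].c1c[c:1]([N:6]=[C:3]=[O:2])cnc1C1CCC1`?

Take them by their labels: C1-N6 forms, while C1-C3, N6-O5 and C8-O2 break. As drawn, from left to right, this step is a loss of carbon dioxide from a dioxazolone to an isocyanate (the Lossen type). The left side holds one molecule, `O=[c:8]1[o:5][n:6][c:3](-[c:1]2ccc(C3CCC3)nc2)[o:2]1`. Its central ring has five members: two carbons, two oxygens and one nitrogen. Within that ring, C8 is bonded to O5 and O2, and it also carries a carbonyl oxygen outside the ring. O5 is joined to N6, N6 to C3, and C3 to O2. C3 also bears a pyridine ring, attached through the ring carbon C1. The pyridine carbon para to C1 stands next to the pyridine nitrogen and carries a cyclobutyl group.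

The right side holds two molecules. One is carbon dioxide, `O=[C:8]=[O:5]`, with C8 at its centre, bonded to O5 and to the oxygen that was the carbonyl oxygen of the reactant. In this molecule O5-C8 rises to a double bond. The other is the isocyanate `[O:2]=[C:3]=[N:6][c:1]1ccc(C2CCC2)nc1`, which keeps N6, C3 and O2 from the five-membered ring as an open chain, with C3 in the middle. C3-O2 rises to a double bond here. C1 passes from C3 to N6, and the pyridine ring therefore stands on nitrogen in the product, whereas it stood on carbon in the reactant. O2 ends as the terminal oxygen of the isocyanate group, and N6 has lost its oxygen partner O5.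

Both levels are run on one set of geometries, from B3LYP-D3(BJ)/def2-SVP; electronic energies in the gas phase are used throughout; reaction energies are differences between the separate, relaxed molecules of the two sides. This step's reaction energy reads -44.8 kcal/mol at B3LYP/def2-SVP and -41.3 kcal/mol at B3LYP-D3(BJ)/def2-SVP: the reaction energy shifts by +3.5 kcal/mol. Among the 256 steps counted for this class, shifts run from +3.2 kcal/mol to +4.2 kcal/mol in eight cases of ten, with a median of +3.5 kcal/mol; this step, one of those counted, lies inside that span. For a further step of this class, add 3.5 kcal/mol to the value at B3LYP/def2-SVP, and the result estimates that step's reaction energy at B3LYP-D3(BJ)/def2-SVP, give or take 0.7 kcal/mol, that span's farthest reach from its median; that margin is on the change of level alone. On this step -44.8 kcal/mol plus 3.5 kcal/mol gives -41.3 kcal/mol, which is the value computed at B3LYP-D3(BJ)/def2-SVP to the tenth.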